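Which bonds have to be made and broken in `Fc1c(F)c(F)c(-c2ccc[n:9]c2)c(F)c1F.C[C:7](=[O:3])[O:8][OH:4]>>Fc1c(F)c(F)c(-c2ccc[n+:9]([O-:4])c2)c(F)c1F.C[C:7]([OH:3])=[O:8]`?

The step drawn here, read from left to right, is an oxidation of a pyridine at nitrogen to its N-oxide by a peracid.

Two bonds are new on the product side, N9-O4 and H4-O3. Two are gone, O4-H4 and O4-O8. Between C7 and its two oxygens the drawing changes as well: C7-O3 drops to a single bond, and O8-C7 rises to a double bond.

What are the two molecules on the left? The pyridine `Fc1c(F)c(F)c(-c2ccc[n:9]c2)c(F)c1F` is a six-membered ring with one nitrogen, N9, which is neutral and bears no substituent. A pentafluorophenyl group stands on one ring carbon of this molecule, and a single ring carbon lies between that carbon and N9. The peracid `C[C:7](=[O:3])[O:8][OH:4]` is peracetic acid, a molecule with a methyl group on C7 and a chain running from C7 through O8 and O4 to H4.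

What are the two molecules on the right? The first is `[O-:4][n+:9]1cccc(-c2c(F)c(F)c(F)c(F)c2F)c1`, the oxide of the same pyridine. O4 is now its only oxygen, and it stands on N9 with no hydrogen. The drawing gives N9 a positive formal charge and O4 a negative one, and the molecule as a whole is neutral. The second is acetic acid, `C[C:7](=[O:8])[OH:3]`, a carboxylic acid. In it, O3 is the hydroxyl oxygen and O8 is the carbonyl oxygen, the role that O3 had in the peracid.

Throughout this class two molecules become two others; everything here is at B3LYP-D3(BJ)/def2-SVP in the gas phase, the geometries and harmonic frequencies too; a reaction energy here is the product side's energy less the reactant side's, taken between the separate, relaxed molecules of the two sides; 298.15 K, every species an ideal gas at 1 atm.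

In electronic energy the reaction energy is -24.6 kcal/mol, in free energy -23.7 kcal/mol: this step's correction comes to +0.9 kcal/mol.

By itself the entropy term is +0.4 kcal/mol: no molecule is gained or lost, so little free motion is traded for vibration or back; zero-point energy and thermal enthalpy make up the other +0.5 kcal/mol of the correction.

Over all 2,071 computed steps in which two molecules become two others, whatever their class, none larger than 23 non-hydrogen atoms, the correction has a median of +1.9 kcal/mol, and four in five lie between +0.1 kcal/mol and +3.7 kcal/mol; for a similar step of a class not counted here: add 1.9 kcal/mol to its electronic reaction energy; margin 1.8 kcal/mol. A step run backwards has the opposite correction, though, so that estimate holds only for steps like those counted.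

Among 58 counted steps of this class the median correction is +1.0 kcal/mol; +0.8 kcal/mol to +1.7 kcal/mol holds four in five; this step's own correction lies inside that range.

The finer rule puts the reaction energy in free energy of a further step of the class at its electronic reaction energy plus 1.0 kcal/mol, margin 0.7 kcal/mol (how far that range reaches from its median); it is the correction's spread that the margin measures: how accurate the reaction energy is at this level is another matter.

On this step, by the count of molecules alone, -24.6 kcal/mol plus 1.9 kcal/mol gives -22.7 kcal/mol, 1.0 kcal/mol from the computed -23.7 kcal/mol: inside the count's margin of 1.8 kcal/mol.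

The class's rule on this step: -24.6 kcal/mol plus 1.0 kcal/mol gives -23.6 kcal/mol, 0.1 kcal/mol from the computed -23.7 kcal/mol, inside the class's margin of 0.7 kcal/mol; of the two the class's rule lands nearer.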